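`O=C1[O:4][CH2:1][C@@:8]12C[O:3]2`

As drawn, the carbonyl carbon is bonded to both O4 and C8, C1 is a methylene group lying between O4 and C8, and O3 is bonded to C8 and to a second, unlabelled methylene group: `O=C1[O:4][CH2:1][C@@:8]12C[O:3]2>>O=C1[O:4][C:8]12C[O:3][CH2:1]2`. The bonds that change in this step: two carbon-oxygen bonds form and two carbon-oxygen bonds break; the members of its class, steps that start from one molecule, drawn from two public data sets and recomputed here, share this pattern. The sorting looks at the changing bonds and at which of them share an atom, at nothing beyond in the molecule; the members hold up to 9 non-hydrogen atoms. The reactant is a spiro compound, with C8 as the one atom shared by two rings. The lactone ring has four members: the carbonyl carbon, O4, C1 and C8. The ether ring has three: C8, O3 and the unlabelled methylene carbon. C8 carries no hydrogen and C1 carries two. O4 is the ester oxygen of the lactone, and O3 is an ether oxygen. C8-O3 breaks, which opens the three-membered ring at C8. O4-C1 breaks, which opens the lactone ring at its methylene carbon. O4-C8 forms and C1-O3 forms. The product is again a spiro compound at C8, and both of its rings are new: a three-membered lactone ring of the carbonyl carbon, O4 and C8, and a four-membered ether ring of C8, the unlabelled methylene carbon, O3 and C1. C8 now bears O4 in place of O3, and C1 bears O3 in place of O4. In this class one molecule passes through the saddle point; level, geometries and harmonic frequencies: B3LYP-D3(BJ)/def2-SVP; an ideal gas, 298.15 K, 1 atm; barriers count from the minimum at the reactant end of the path. A Gibbs free energy of activation adds to the electronic barrier the changes in zero-point energy, thermal enthalpy and, times minus the temperature, entropy. This step's barrier: 65.9 kcal/mol in electronic energy, 62.2 kcal/mol in free energy; the correction is -3.7 kcal/mol. -1.1 kcal/mol is the entropy term by itself: translation and nearly all rotation of the single molecule carry through to the saddle point unchanged. 127 steps of the class are counted: their median correction is -3.5 kcal/mol, and four of five run from -4.9 kcal/mol to -2.6 kcal/mol; this step's correction lies inside that range. On a further step of the class take 3.5 kcal/mol off the electronic barrier and keep a margin of 1.4 kcal/mol: that held in at least four of five counted steps. Tried on this step: 65.9 kcal/mol with 3.5 kcal/mol taken off comes to 62.4 kcal/mol; the calculation gives 62.2 kcal/mol: 0.2 kcal/mol off, inside the margin.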